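Student: In `C1C[C:7](=[O+:8][O-:2])C1.N#CC1([SH:9])CC1>>N#CC1([S:9][C:7]2([O:8][OH:2])CCC2)CC1`, which bonds have to be made and broken, and what stands on each side?

Tutor: C7-S9 and O2-H9 have to be made, and S9-H9 has to be broken. As drawn, from left to right, this step is an addition of the S-H bond of a single thiol molecule across a carbonyl oxide, computed in the gas phase.

On the left stand two molecules. The carbonyl oxide is `[O-:2][O+:8]=[C:7]1CCC1`. Its C7 is a member of a four-membered carbon ring and has a double bond to O8, which bears a formal plus charge, and the formal minus charge lies on the outer oxygen, O2. The thiol is `N#CC1([SH:9])CC1`. Its S9 carries H9 and is attached to a carbon of a three-membered ring, and that same ring carbon bears the cyano group.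

On the right stands one molecule, `N#CC1([S:9][C:7]2([O:8][OH:2])CCC2)CC1`, which holds every atom of both reactants and has no formal charges. The sulfur of the thiol is now the bridge between the two rings, with C7 as its new partner. H9 is bonded to the outer oxygen, O2, and the end of the chain at C7 is a hydroperoxide group. C7-O8 drops to a single bond, and C7 is a ring carbon that bears both sulfur and oxygen.

Throughout this class two molecules become one; both reaction energies are taken between the separate, relaxed molecules of the two sides, the reactant side's energy being taken off the product side's; geometries, harmonic frequencies and energies are all computed at B3LYP-D3(BJ)/def2-SVP in the gas phase; the free energies refer to 298.15 K and to ideal gases at 1 atm each; by the entropy term is meant minus the temperature times the step's change of entropy: plus where entropy falls, minus where it rises. This step's reaction energy: -50.7 kcal/mol in electronic energy, -32.6 kcal/mol in free energy; the correction is +18.1 kcal/mol. The entropy term, taken alone, is +14.1 kcal/mol: joining two molecules into one turns translation and rotation into vibration; beside the entropy term stands +4.0 kcal/mol of zero-point energy and thermal enthalpy. Across all classes, over 30,148 computed steps in which two molecules become one (none larger than 28 non-hydrogen atoms), the corrections centre on a median of +18.1 kcal/mol, with four in five between +16.0 kcal/mol and +19.8 kcal/mol; without a class to go by, the rule by the count of molecules gives the estimate: the electronic reaction energy plus 18.1 kcal/mol, with a margin of 2.1 kcal/mol. The margin is too narrow for some kinds of joining, though, whose correction is only about 15 kcal/mol. In this one class 92 steps are counted: median correction +17.8 kcal/mol, four fifths of them between +17.0 kcal/mol and +19.1 kcal/mol; this step lies inside that range. For a further step of the class: add 17.8 kcal/mol to its electronic reaction energy to obtain the one in free energy; margin 1.3 kcal/mol, and at least four in five of the counted corrections lie that near the median; what the margin covers is the correction's spread, not the error of a reaction energy. For this step the estimate by the count of molecules, -32.6 kcal/mol, meets the computed value to the tenth. By the class's rule the estimate is -50.7 kcal/mol plus 17.8 kcal/mol, or -32.9 kcal/mol: a gap of 0.3 kcal/mol to the computed -32.6 kcal/mol, inside that rule's margin of 1.3 kcal/mol; of the two the rule by the count of molecules lands nearer.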